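Start with what you can read off the drawings. You have two furans, `Cl[c:5]1[cH:9][cH:8][cH:4]o1` and `CC[c:5]1[cH:9][cH:8][cH:4]o1`, and each meets `C[N:7]=[O:6]`. Both rings carry one group, on C5: a chlorine in the chloro member, an ethyl chain in the ethyl member. The other carbon beside the ring oxygen, C4, bears only hydrogen. In both reactions C4-N7 and C5-O6 form, and the reacting atoms make a ring of six atoms at an exo transition state. So where does the varied group sit? Directly on an atom that gains a bond.

What would you expect from the structures alone? The forecaster reasoned that the ethyl group would raise the electron density of the ring and speed the approach of the nitroso partner. It reasoned that the chloro group would draw electron density out of the ring and leave C5 a poorer site for the oxygen. The forecaster expected the ethyl member to have the lower barrier, and it also guessed the size of the gap.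

Unless something else is named, an energy here is an electronic energy at ωB97M-V/def2-TZVP on geometries from B3LYP-D3(BJ)/def2-SVP in the gas phase, and a barrier is counted from the separated molecules. On the two barriers, the blind forecast that the ethyl member would have the lower barrier holds: the barrier in electronic energy above the separated molecules at ωB97M-V/def2-TZVP//B3LYP-D3(BJ)/def2-SVP in the gas phase for the chloro member, 22.3 kcal/mol, is higher than that for the ethyl member, 19.8 kcal/mol. As for the size of the gap, the blind forecast of 2.5 kcal/mol for the gap by which the ethyl member would lie below the other, both barriers taken in electronic energy above the separated molecules at ωB97M-V/def2-TZVP//B3LYP-D3(BJ)/def2-SVP in the gas phase, came out exactly right, which counts as a hit. Set the two members side by side and the barrier in electronic energy above the separated molecules at ωB97M-V/def2-TZVP//B3LYP-D3(BJ)/def2-SVP in the gas phase of the chloro member lies 2.5 kcal/mol above that of the ethyl member.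

Now look at the two transition states. Bond orders are Wiberg bond orders in the IAO basis, at B3LYP-D3(BJ)/def2-SVP. How far has C5-O6 come, the bond at the carbon that carries the group, and how far has C4-N7 come? The two members are about the same in the mean share of their change in bond order that the two forming bonds have made, the share of its change in bond order that C4-N7 has made and the share of its change in bond order that C5-O6 has made, all at the transition state. Now look inside each member: at the transition state of the chloro member, C4-N7 is further along than C5-O6, and C4-N7 is further along than C5-O6 at the transition state of the ethyl member.

How evenly do the bonds change? The synchronicity at the transition state of the chloro member, 0.68, is smaller than that at the transition state of the ethyl member, 0.75. Where on the path do the transition states sit? The transition state is central in both members. And where does each step end? The reaction energy in electronic energy between the separate, relaxed molecules of the two sides at ωB97M-V/def2-TZVP//B3LYP-D3(BJ)/def2-SVP in the gas phase for the ethyl member, -9.5 kcal/mol, and that for the chloro member, -8.8 kcal/mol, are about the same.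

What about the method that supplied the geometries? There the chloro member has a barrier for the chloro member of 15.7 kcal/mol in electronic energy above the separated molecules at B3LYP-D3(BJ)/def2-SVP in the gas phase. The ethyl member shows a barrier for the ethyl member of 14.7 kcal/mol in electronic energy above the separated molecules at B3LYP-D3(BJ)/def2-SVP in the gas phase.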